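Start with what sits where. The reaction as drawn is `CC(C)(C)[C@H:5]1[C:3](C)=[CH:9][O:4]1>>CC(C)(C)/[CH:5]=[C:3](/C)[CH:9]=[O:4]`. The left-hand molecule holds a four-membered ring made of one oxygen and three carbons. C5 carries a tert-butyl group and one hydrogen, and it is a stereocentre as drawn. Next door, C3 carries a methyl group. C9 carries one hydrogen, and the ring double bond runs between C3 and C9. O4 is joined to both C5 and C9, and that is what closes the ring.

On the right-hand side the ring is gone. The open chain ends in an aldehyde at C9, the methyl group is still on C3, and C5 keeps its tert-butyl group but is now a double-bond carbon, so its stereocentre is gone too. No reagent appears on either side: one molecule goes in, one comes out, and the atoms are the same.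

As drawn, from left to right, this step is a four-electron ring opening of a 2H-oxete.

The drawings show which bonds have to change. O4-C5 breaks. O4-C9 rises to a double bond. C3-C5 rises to a double bond. C9-C3 drops to a single bond. The bonds to the tert-butyl group and to the methyl group are among none of these, and both groups simply ride along on their carbons.

Anyone who has made this ring and wants to know how long it will last has a few plain questions. How stretched is the ring bond at points along the path? Where does the top of the climb lie, and how high is it? How much energy separates the two ends? Is there any stopping place between ring and chain?

For the numbers that come next, barriers are counted from the minimum at the reactant end of the path; unless something else is named they are given in electronic energy, in the gas phase, at B3LYP-D3(BJ)/def2-SVP. Wherever the strength of a bond comes up, the bond orders are of Wiberg's kind, in the IAO basis.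

The bond to watch on the path is O4-C5, the one of the four that is lost outright. 5% into the stretch of the path in which the bonds change, the electronic energy at B3LYP-D3(BJ)/def2-SVP in the gas phase stands at 9.2 kcal/mol above the minimum at the reactant end of the path; O4-C5 is 1.64 Å long (bond order 0.84).

The same ring bond is the thing to look at next, along with the energy that goes with it. 48% into that stretch the energy stands at 29.1 kcal/mol; O4-C5 is 2.01 Å long (bond order 0.55). The point at 48% of that stretch is not the path's end: its energy stands 49.4 kcal/mol above the minimum at the product end of the path. The step has a reaction energy in electronic energy between the minima at the two ends of the path at B3LYP-D3(BJ)/def2-SVP in the gas phase that comes to -20.3 kcal/mol.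

Where, then, is the top of the climb? The transition state comes at 54% of the stretch of the path in which the bonds change. And how high does it stand? The ring opening has a 29.6 kcal/mol barrier in electronic energy above the minimum at the reactant end of the path at B3LYP-D3(BJ)/def2-SVP in the gas phase. Beside it stands a 33.2 kcal/mol barrier in electronic energy above the minimum at the reactant end of the path at ωB97M-V/def2-TZVP//B3LYP-D3(BJ)/def2-SVP in the gas phase.

How does that saddle point sit between the two ends, going by the bonds rather than by the energy? Judged by how far the bond changes have come, the transition state is central. At what point of the stretch has the breaking ring bond reached the middle of its change? O4-C5 is half changed at 53% of the stretch of the path in which the bonds change.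

That leaves the last question for anyone hoping to catch something on the way from ring to chain: does the path stop anywhere between them? The path runs in one stage.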